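In `O=c1o[cH:8][c:4](Cl)[cH:2][cH:5]1.CC(=O)[C:7]#[CH:9]>>CC(=O)[C:7]1=[CH:9][C@H:8]2OC(=O)[C@@H:5]1[CH:2]=[C:4]2Cl`, C8 carries a hydrogen and stands next to the ring oxygen of the pyrone, C5 carries a hydrogen and stands next to the lactone carbonyl carbon, and a chlorine sits on C4, the neighbour of C8. In the alkyne, C7 carries the acetyl group and C9 carries a hydrogen. As drawn, from left to right, this step is a Diels-Alder reaction of a 2-pyrone with an alkyne. The left side holds two molecules: a chlorinated pyrone, which is a six-membered ring of five carbons and one oxygen with a carbonyl group on the ring, and a terminal alkyne that is also a methyl ketone. The right side holds one molecule, a bicyclic lactone. C5-C7 forms and joins the ring carbon beside the lactone carbonyl to the alkyne carbon with the acetyl group. C8-C9 forms and joins the ring carbon beside the oxygen to the terminal alkyne carbon. Drawn with alternating bonds, the pyrone has double bonds at C4-C8 and C5-C2; each drops to a single bond, and C2-C4 rises to a double bond. C7-C9, a triple bond in the alkyne, is a double bond in the product. C5 and C8 are the bridgeheads of the product, each a stereocentre with one hydrogen. Reaction energies are differences between the separate, relaxed molecules of the two sides; both levels are run on one set of geometries, from B3LYP-D3(BJ)/def2-SVP; electronic energies in the gas phase are used throughout. The reaction energy of this step is -36.5 kcal/mol at B3LYP/def2-SVP, -44.9 kcal/mol at B3LYP-D3(BJ)/def2-SVP: the reaction energy shifts by -8.4 kcal/mol. Among the 389 steps counted for this class, the shift has a median of -9.0 kcal/mol, eight of ten from -10.6 kcal/mol to -7.8 kcal/mol; this step, one of those counted, lies inside that span. With a further step of this class in hand, take 9.0 kcal/mol off the value at B3LYP/def2-SVP, and the result estimates that step's reaction energy at B3LYP-D3(BJ)/def2-SVP; 1.6 kcal/mol is the margin (how far that span reaches from its median); that margin is on the change of level alone. Applied to this step, the rule turns -36.5 kcal/mol into -45.5 kcal/mol (less 9.0 kcal/mol), against -44.9 kcal/mol at B3LYP-D3(BJ)/def2-SVP, a gap of 0.6 kcal/mol, inside the margin.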